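Let me start with the drawing: `CC[N+:9](=[CH2:1])[O-:7].COc1cccc([C:8]#[CH:3])c1>>CC[N:9]1[CH2:1][CH:3]=[C:8](c2cccc(OC)c2)[O:7]1`. I take the groups on the reacting atoms one by one. C1 is a methylene end, with two hydrogens and a double bond to N9. N9 carries an ethyl group and a formal plus charge. O7 sits on N9 and carries the formal minus charge. On the other partner, C3 is the terminal alkyne carbon and has its hydrogen. C8 is the internal alkyne carbon, and it bears a methoxyphenyl ring with the methoxy group meta to the alkyne.

The step drawn here, read from left to right, is a 1,3-dipolar cycloaddition of a nitrone to an alkyne.

Now the connectivity. C1-C3 forms and O7-C8 forms, so two bonds form. C1-N9 drops to a single bond, and C3-C8 drops to a double bond. The product holds a ring of five atoms: N9, C1, C3, C8 and O7. The aryl ring stays on C8. The ethyl group stays on N9.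

What height do I look for? The forecaster reasoned that neither partner was activated. It thought that no push-pull pairing would lower the barrier. The forecaster expected a cost from the loss of nitrone conjugation and from the bending of the linear alkyne. And the energy of the whole step? The forecaster reasoned that two pi bonds would be traded for two new sigma bonds. It expected a strongly exothermic step with a conjugated double bond kept in the product.

Now I need numbers. What follows is electronic energy at ωB97M-V/def2-TZVP on geometries from B3LYP-D3(BJ)/def2-SVP in the gas phase, with each barrier counted from the separated molecules, wherever nothing else is named. For this saddle point, the calculation finds a barrier of 12.4 kcal/mol in electronic energy above the separated molecules at ωB97M-V/def2-TZVP//B3LYP-D3(BJ)/def2-SVP in the gas phase. The blind forecast of 15.0 kcal/mol for the barrier in electronic energy above the separated molecules at ωB97M-V/def2-TZVP//B3LYP-D3(BJ)/def2-SVP in the gas phase was 2.6 kcal/mol too high.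

I keep the structures and swap the level. Level after level on the same structures (the saddle point and the minima on both sides, from B3LYP-D3(BJ)/def2-SVP), the barrier in electronic energy above the separated molecules in the gas phase reads 6.9 kcal/mol at B3LYP-D3(BJ)/def2-SVP, 13.5 kcal/mol at B3LYP/6-31G(d), 6.0 kcal/mol at B3LYP-D3(BJ)/6-31G(d), 9.5 kcal/mol at PBE0-D3(BJ)/def2-TZVP and 12.4 kcal/mol at ωB97M-V/def2-TZVP. I set each one against the level of the geometry. In electronic energy in the gas phase, the change from B3LYP-D3(BJ)/def2-SVP to B3LYP/6-31G(d)//B3LYP-D3(BJ)/def2-SVP raises the barrier, counted from the separated molecules, by 6.6 kcal/mol. Next, in electronic energy in the gas phase, the change from B3LYP-D3(BJ)/def2-SVP to B3LYP-D3(BJ)/6-31G(d)//B3LYP-D3(BJ)/def2-SVP moves the barrier, counted from the separated molecules, by 0.9 kcal/mol: the two values count as about the same. Then, in electronic energy in the gas phase, the change from B3LYP-D3(BJ)/def2-SVP to PBE0-D3(BJ)/def2-TZVP//B3LYP-D3(BJ)/def2-SVP raises the barrier, counted from the separated molecules, by 2.6 kcal/mol.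

I leave the gas phase now. Two continuum models of one solvent come next. The barrier, counted from the separated molecules, rises by 3.3 kcal/mol on the way from the gas phase into a conductor-like polarizable continuum model of acetonitrile, at B3LYP-D3(BJ)/def2-SVP, in electronic energy. The barrier, counted from the separated molecules, rises by 2.4 kcal/mol on the way from the gas phase into the SMD (solvation model based on density) continuum model of acetonitrile, at B3LYP-D3(BJ)/def2-SVP, in electronic energy. The second solvent gets the same two models. The barrier, counted from the separated molecules, rises by 1.8 kcal/mol on the way from the gas phase into a conductor-like polarizable continuum model of toluene, at B3LYP-D3(BJ)/def2-SVP, in electronic energy. The barrier, counted from the separated molecules, rises by 1.7 kcal/mol on the way from the gas phase into the SMD (solvation model based on density) continuum model of toluene, at B3LYP-D3(BJ)/def2-SVP, in electronic energy.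

Now I follow the step to its end. The path closes with a reaction energy that comes to -43.5 kcal/mol in electronic energy between the minima at the two ends of the path at ωB97M-V/def2-TZVP//B3LYP-D3(BJ)/def2-SVP in the gas phase. I also note a reaction energy that comes to -41.1 kcal/mol in electronic energy between the minima at the two ends of the path at B3LYP-D3(BJ)/def2-SVP in the gas phase. The calculation adds a reaction energy that comes to -51.0 kcal/mol in electronic energy between the separate, relaxed molecules of the two sides at ωB97M-V/def2-TZVP//B3LYP-D3(BJ)/def2-SVP in the gas phase. The blind forecast of -37.0 kcal/mol for the reaction energy in electronic energy between the separate, relaxed molecules of the two sides at ωB97M-V/def2-TZVP//B3LYP-D3(BJ)/def2-SVP in the gas phase was 14.0 kcal/mol too high.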